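Question: in the step `c1coc(/[CH:3]=[CH:1]\[CH2:4][N:9]=[N+:7]=[N-:2])c1>>c1coc([C@@H:3]([N:2]=[N+:7]=[N-:9])[CH:1]=[CH2:4])c1`, which bonds are new on the product side, which are gone, and what sits at the reacting atoms?

In the reactant, C3 carries one hydrogen and the furan ring, attached through the ring carbon next to the ring oxygen, and C4 is a methylene carbon that carries the azide group through N9. The step drawn here, read from left to right, is a [3,3]-sigmatropic shift of an allylic azide (Winstein rearrangement).

The reactant has a three-carbon chain C3, C1, C4, with a double bond, drawn cis, between C3 and C1. Its azide chain runs N9, N7, N2, with a formal positive charge on N7 and a formal negative charge on the terminal atom N2. The product is an isomer of the reactant. In it, C3 carries the ring, one hydrogen, C1 and N2, four different groups, and is a stereocentre as drawn. C1 and C4 form a terminal vinyl group. One bond is new, N2-C3, and one is gone, N9-C4. C1-C3 drops to a single bond, and C4-C1 rises to a double bond. The azide chain of the product runs N2, N7, N9, with the formal positive charge on N7 and the formal negative charge on the terminal atom N9.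

Both levels are run on one set of geometries, from B3LYP-D3(BJ)/def2-SVP; a reaction energy is the difference between the reactant and the product, each at its lowest located minimum; electronic energies in the gas phase are used throughout. The reaction energy of this step is 7.5 kcal/mol at B3LYP-D3(BJ)/def2-SVP, 3.9 kcal/mol at ωB97M-V/def2-TZVP; the shift is -3.6 kcal/mol. For this class (108 counted steps), the same change of level shifts the reaction energy by -1.6 kcal/mol in the median, by -2.5 kcal/mol to -0.5 kcal/mol in eight of ten; this step is among those counted and lies under that span. With a further step of this class in hand, take 1.6 kcal/mol off the value at B3LYP-D3(BJ)/def2-SVP, and the result estimates its reaction energy at ωB97M-V/def2-TZVP, usually to within 1.1 kcal/mol, that span's farthest reach from its median; it is the shift's spread that the margin measures: how near either level comes to the true value is another matter. This step by the rule: 7.5 kcal/mol less 1.6 kcal/mol comes to 5.9 kcal/mol; the value computed at ωB97M-V/def2-TZVP is 3.9 kcal/mol, a gap of 2.0 kcal/mol, outside the margin.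

How often such an estimate holds was counted on some computed cases of the class; for further cases it may hold less often.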